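Student: Which bonds have to be made and broken, atom by atom, to get from left to right in `CC(=O)[N-:9][N+:4](C)=[CH2:1].CO[C:6](C)=[CH2:8]>>CO[C@:6]1(C)[CH2:1][N:4](C)[N:9](C(C)=O)[CH2:8]1`?

Tutor: Two bonds form, C1-C6 and N9-C8, while C1-N4 drops to a single bond and C6-C8 drops to a single bond. The step drawn here, read from left to right, is a 1,3-dipolar cycloaddition of an azomethine imine to an alkene. The azomethine imine is `[CH2:1]=[N+:4](C)[N-:9]C(C)=O`, and its three-atom chain runs C1, N4, N9. C1 is a methylene end, joined by a double bond to N4. N4 carries the positive charge and a methyl group. N9 carries the negative charge and an acetyl group. The alkene is `[CH2:8]=[C:6](C)OC`, and its double bond joins C6 to C8. C6 bears a methoxy group and a methyl group, and C8 is a methylene end. The product `CO[C@:6]1(C)[CH2:1][N:4](C)[N:9](C(C)=O)[CH2:8]1` holds a new five-membered ring of C1, N4, N9, C8 and C6. Both formal charges are gone from it. C6 is now a stereocentre, bearing the methoxy and methyl groups beside its two ring bonds.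

B3LYP-D3(BJ)/def2-SVP, gas phase, for energies, geometries and harmonic frequencies alike; in this class two molecules meet at the saddle point, and both barriers count from the separated molecules. To the electronic barrier is added the change in zero-point energy, the energy that a molecule's vibrations keep even at absolute zero. For this step the calculation gives 15.1 kcal/mol in electronic energy and 16.0 kcal/mol with zero-point energy: its correction is +0.9 kcal/mol. Among 101 steps of this class the correction runs from +1.2 kcal/mol to +1.7 kcal/mol in four cases of five, with +1.5 kcal/mol as its median; the step told here lies under that range. On a further step of the class add 1.5 kcal/mol to the electronic barrier and keep a margin of 0.3 kcal/mol: that held in at least four of five counted steps. For this step the sum is 16.6 kcal/mol, the computed barrier 16.0 kcal/mol: a gap of 0.6 kcal/mol, outside the margin.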